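The bonds to make in `C(#C/C=C\C(CCCCCCC)=O)C#CC(=O)[CH:7]=[CH2:6].[N+:2](#[C:3]C1CCCCC1)[O-:4]>>C1CCCC([C:3]2[CH2:6][C@H:7](C(=O)C#CC#C/C=C\C(CCCCCCC)=O)[O:4][N:2]=2)C1` are C6-C3 and C7-O4, and the drawing shows none breaking. Read left to right, the step is a cycloaddition of a nitrile oxide to a terminal alkene.

Start with what sits on those atoms. C6 is the terminal methylene of the vinyl group. C7 is its inner carbon and carries a ketone carbonyl. On the other partner, C3 bears the cyclohexyl ring and is triply bonded to N2, and O4 sits on N2 with a negative formal charge. So the carbon away from the carbonyl, C6, pairs with C3, and the carbon next to the carbonyl, C7, pairs with O4.

In the product C6-C7 falls to a single bond and C3-N2 is a double bond. N2-O4 is drawn as a single bond on both sides, which leaves open how it looks at the saddle point. The product carries a new five-membered ring. The two carbon-carbon triple bonds of the substrate, its other alkene and its other ketone stand unchanged there. Coordinates and energies rest on a neural network potential named OrbMol v2. The potential imitates ωB97M-V with def2-TZVPD. Energies and geometries both carry a correction from a small network trained on similar steps at the potential's target DFT level.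

How close are the reacting atoms at the transition state? The computed structure has lengths of 2.11 Å for C6-C3 and 2.25 Å for C7-O4 in the transition state. Set beside those stand C6-C3 at 1.51 Å at the product end of the path and C7-O4 at 1.44 Å at the path's end.

How far has each new bond come? To gauge the bonding, Wiberg bond orders and charges were computed with GFN2-xTB. The transition state shows a C6-C3 bond order of 0.31 at the saddle and a C7-O4 bond order of 0.19. The same structure has a C6-C7 bond order of 1.60, a C3-N2 bond order of 2.08 and an N2-O4 bond order of 1.38.

With a ketone carbonyl next to C7, which partner gives electrons to the other? In the calculation, the cyclohexyl nitrile oxide has given up electron density at the saddle point, and the substrate has taken up electron density at the saddle point.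

How high does the barrier lie, and where does the step finish? For that question, gas-phase electronic energy is meant, counted from the separate molecules. The computation finds a 4.4 kcal/mol barrier. The computed balance of the whole step is a reaction energy that comes to -50.1 kcal/mol between the isolated, relaxed molecules of the two sides. One initial conformer lies behind the barrier.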